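How high is the barrier when a hydride on copper moves onto an alkene held by the same metal? The step runs from a carbene copper hydride alkene complex to an alkyl copper complex: `[CuH:3]<-1(<-[CH2:1]=[CH:4]1[C@@](C)(CCC=C(C)C)OCC#C)<-[C]1N(c2c(cccc2C)C)C=CN1c1c(C)cccc1C>>[Cu:3](<-[C]1N(C=CN1c1c(cccc1C)C)c1c(cccc1C)C)[CH2:1][CH2:4][C@@](C)(CCC=C(C)C)OCC#C`. The coordinates and energies are those of a neural network potential, OrbMol v2; the potential was trained to reproduce ωB97M-V/def2-TZVPD, and a small network, taught at that level on copper hydride insertions that leave copper on the inner carbon and on like steps at other metals, but on none that leave copper on the end carbon, corrected both geometries and energies. At the start Cu3 bears a dixylyl imidazolylidene carbene. The five-membered ring of this carbene has a nitrogen on each side of the carbon bonded to Cu3, and each nitrogen carries an aryl ring. Cu3 also carries the hydride H3 and holds the alkene of C1 and C4 side-on. C1 is the end carbon of this alkene and bears only hydrogens. C4 is the inner carbon, bonded to a stereocentre that carries a methyl group, a chain ending in a second alkene, and an ether oxygen whose substituent ends in an alkyne. This stereocentre keeps the same substituents in both structures. As drawn, C4-H3 forms while Cu3-H3 and Cu3-C4 break. In the product, Cu3-C1 is a single bond to an alkyl group, and C1-C4 is a single bond as well. What happens here is the shift of a hydride from copper to the inner carbon of a bound alkene.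

The drawing leaves several matters open. Which carbon of the alkene takes the hydrogen? The drawing set the direction of addition, the calculation did not choose it, and the direction that puts Cu3 on C4 is not told here. Does the second alkene or the alkyne react instead? No other reactive group of the molecule was tried. Which spin state applies? All three points were treated with paired spins, as a singlet.

What happens to the bonds at Cu3 on the way up? Cu3-H3 is 1.57 Å at the start and 1.62 Å at the saddle point, and Cu3-C4 is 2.02 Å at the start and 2.03 Å in the transition structure. How far has the alkene bond stretched? C4-C1 is 1.38 Å at the start and 1.44 Å in the transition structure. How far has the hydrogen travelled towards its new carbon? C4-H3 is 1.60 Å in the transition structure. What of the product geometry? No bond lengths are quoted for the end, as too few were checked.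

Barriers count from the first minimum, in gas-phase electronic energy. The step passes through a saddle point 15.0 kcal/mol above the start. The path was traced from a single starting conformer. Is the step downhill overall? The second minimum sits 16.8 kcal/mol below the first. The profile then gives 31.8 kcal/mol for the reverse step. What do these energies leave out? Zero-point energy is missing from the electronic energies, while a hydrogen moves in this step.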